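On seeing the structures, the forecaster thought of a ring closure in which a three-atom unit adds across a carbon-carbon double bond. Read from the drawings, partner A is `C[CH:4]=[N+:8]=[N-:5]`, which bears C4, N5 and N8, and partner B is `[CH2:3]=[CH:2]C(N)=O`, which bears C2 and C3. C4 carries a methyl group and a hydrogen, and N5 is the terminal nitrogen with the formal negative charge. C2 carries the amide group, and C3 is the methylene end. C4-C2 forms and N5-C3 forms, so a five-membered ring with a nitrogen-nitrogen double bond results.

Which of the new bonds would be longer at the saddle point? The forecaster reasoned that the filled orbital of partner A should weigh heaviest at its carbon end. It reasoned that the empty orbital of partner B should be largest at the unsubstituted carbon. Since C4 here meets the substituted carbon, the forecaster expected C4-C2 to be the longer contact, and it expected N5-C3 to be the more developed one. The forecaster judged both partners to be of limited polarity, so the gap between the two lengths should stay moderate.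

How high would the climb be? The forecaster argued that this way of joining the ends should be the less favourable one, so the barrier should lie somewhat above that of an ordinary addition of this kind. It thought that counting from the complex of the two partners would add the binding of that complex to the climb.

Where on the path would the saddle point sit? The forecaster pictured bond formation as only partly advanced and the ring as still open, so it expected an early transition state.

Now the geometry. The reacting atoms form a ring of five atoms at the saddle point, with the amide carbonyl group s-trans to the C2-C3 double bond. The optimised structure has a C4-C2 distance of 2.23 Å at the transition state. On this carbon-carbon contact, the forecast of 2.40 Å for C4-C2 was 0.17 Å too long.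

The other contact comes next. The same structure shows an N5-C3 distance of 2.24 Å. The forecast of 2.20 Å for N5-C3 was 0.04 Å too short, which counts as a hit. For scale, the finished ring has a C4-C2 distance of 1.55 Å at the product end of the path and an N5-C3 distance of 1.49 Å.

How far have the bonds come? A convention is needed here: by bond order is meant the Wiberg bond order in the IAO basis, by charge the IAO charge, at B3LYP-D3(BJ)/def2-SVP. By that measure, the bond order of C4-C2 at the transition state, 0.33, and that of N5-C3, 0.34, are about the same. Within the old framework the analysis finds C2-C3 with a bond order of 1.55 at the transition state and N8-N5 with a bond order of 2.26. Across the forming pair, the two forming bonds have made 33% of their change in bond order on average. As to the place of the saddle point on the path, the blind forecast that the transition state would be early holds: the transition state is early.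

Does charge move between the molecules? In the calculation, partner A has given up 0.15 e of charge at the transition state, and partner B has taken up 0.15 e of charge at the transition state.

The energies remain, and they too need their convention: what follows is electronic energy at ωB97M-V/def2-TZVP on geometries from B3LYP-D3(BJ)/def2-SVP in the gas phase wherever nothing else is named, with each barrier counted from the complex of the two partners. From end to end the calculation gives a reaction energy in electronic energy between the minima at the two ends of the path at ωB97M-V/def2-TZVP//B3LYP-D3(BJ)/def2-SVP in the gas phase that comes to -37.0 kcal/mol. The climb to the saddle point is a barrier in electronic energy above the complex of the two partners at ωB97M-V/def2-TZVP//B3LYP-D3(BJ)/def2-SVP in the gas phase that comes to 13.5 kcal/mol. For that height, the blind forecast of 14.0 kcal/mol for the barrier in electronic energy above the complex of the two partners at ωB97M-V/def2-TZVP//B3LYP-D3(BJ)/def2-SVP in the gas phase was 0.5 kcal/mol too high, which counts as a hit.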